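`[BH3-:3][NH3+:1].FC(F)(F)c1ccc([C:7](C(F)(F)F)=[O:2])cc1`

Which of H1-O2, H3-C7, H1-N1 and B3-H3 have to be made, and which broken, in `[BH3-:3][NH3+:1].FC(F)(F)c1ccc([C:7](C(F)(F)F)=[O:2])cc1>>[BH2:3][NH2:1].FC(F)(F)c1ccc([C@@H:7](C(F)(F)F)[OH:2])cc1`? The step drawn here, read from left to right, is a transfer of two hydrogens from an amine borane to a carbonyl group.

Take the left side. In `[BH3-:3][NH3+:1]`, boron B3 is joined to nitrogen N1, with three hydrogens on each, and the drawing puts a formal negative charge on B3 and a formal positive charge on N1. H3 is one of the hydrogens on B3, and H1 is one of those on N1. The other molecule, `[O:2]=[C:7](c1ccc(C(F)(F)F)cc1)C(F)(F)F`, is a ketone, with O2 as its carbonyl oxygen, double-bonded to C7. What sits at C7? A trifluoromethyl group and a benzene ring, and that ring carries a second trifluoromethyl group para to C7.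

Now the right side. Two bonds form: H3-C7 puts a hydrogen on the carbonyl carbon, and H1-O2 puts a hydrogen on the oxygen. Two bonds break: B3-H3 is lost at boron, and H1-N1 is lost at nitrogen. What happens to C7-O2? It drops to a single bond. The product `[OH:2][C@@H:7](c1ccc(C(F)(F)F)cc1)C(F)(F)F` is a secondary alcohol, and C7 is now a stereocentre, drawn with one configuration. The product `[BH2:3][NH2:1]` has two hydrogens on B3 and two on N1, and its drawing carries no formal charges.

Each reaction energy is the difference between the separate, relaxed molecules of the two sides: what the product side has, less what the reactant side has; in this class two molecules become two others; everything here is at B3LYP-D3(BJ)/def2-SVP in the gas phase, the geometries and harmonic frequencies too; free energies are for ideal gases at 298.15 K, each species at 1 atm. In electronic energy the reaction energy is -24.9 kcal/mol, in free energy -23.4 kcal/mol: this step's correction comes to +1.5 kcal/mol. By itself the entropy term is +0.5 kcal/mol: no molecule is gained or lost, so little free motion is traded for vibration or back; zero-point energy and thermal enthalpy make up the other +1.0 kcal/mol of the correction. Class aside, over 2,071 computed steps in which two molecules become two others, none larger than 23 non-hydrogen atoms, the median of the corrections is +1.9 kcal/mol and four in five fall between +0.1 kcal/mol and +3.7 kcal/mol; so a step of no known class is estimated by its electronic reaction energy plus 1.9 kcal/mol, with 1.8 kcal/mol as the margin. A step run backwards has the opposite correction, though, so that estimate holds only for steps like those counted. Set apart as this class, 296 counted steps show a median correction of +2.2 kcal/mol, with +1.1 kcal/mol to +2.9 kcal/mol for four in five; this step lies inside that range. With the class known, add 2.2 kcal/mol to a further step's electronic reaction energy to get the one in free energy, with a margin of 1.1 kcal/mol (how far that range reaches from its median); what the margin covers is the correction's spread, not the error of a reaction energy. On this step the coarser rule gives -23.0 kcal/mol against -23.4 kcal/mol computed: 0.4 kcal/mol apart, inside the coarser rule's margin of 1.8 kcal/mol. By the class's median, -24.9 kcal/mol plus 2.2 kcal/mol, the estimate for this step is -22.7 kcal/mol: a gap of 0.7 kcal/mol to the computed -23.4 kcal/mol, inside the class's margin of 1.1 kcal/mol; on this step the rule by the count of molecules is the closer of the two.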